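`COC(=O)[C:9]1=[C:8](CC#N)[CH2:6][C:2](=O)[O:5][CH2:4]1`

Let us read what is on the board. The ring carbon C9 carries the ester group, and its neighbour C8 carries the cyanomethyl group, a methylene with a cyano group on its end. C9 and C8 are joined by the ring's double bond. Next to C8 sits the methylene C6, which is bonded to the lactone carbonyl carbon C2. C2 carries its carbonyl oxygen and is bonded to the ring oxygen O5. O5 is bonded to the methylene C4, and C4 is bonded to C9. Counting round, the lactone is a ring of six atoms.

Written out, the step we want to follow is `COC(=O)[C:9]1=[C:8](CC#N)[CH2:6][C:2](=O)[O:5][CH2:4]1>>COC(=O)[C:9]([C:8](CC#N)=[CH2:6])=[CH2:4].O=[C:2]=[O:5]`. As drawn, from left to right, this step is a retro-hetero-Diels-Alder loss of carbon dioxide from a 3,6-dihydro-2-pyranone to a diene.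

We read the changes off the drawing. Two ring bonds break, C6-C2 and C4-O5. C6-C8 rises to a double bond, and so does C9-C4. O5-C2 rises to a double bond as well, and C8-C9 drops to a single bond. On the right of the arrow the ring is gone. We have carbon dioxide, and we have a diene whose two methylene ends are C6 and C4, with the ester group still on C9 and the cyanomethyl group still on C8.

Let us hear the blind forecast made from these structures. The forecaster reasoned that the loss of carbon dioxide should be costly because both ring sigma bonds must stretch before the new pi system repays the debt. It thought that the stability of carbon dioxide and the gain of a conjugated diene should help without making the step cheap. The ester group on C9 should lower the barrier somewhat by extending conjugation into the forming diene. The cyanomethyl group on C8 was expected to act as a mild inductive withdrawer. The forecaster inferred a value for the barrier from these costs and gains.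

The forecaster argued that C4-O5 should lead and that C6-C2 should lag. It reasoned that stretching the polar C4-O5 bond should let O5 carry negative charge while C4 would become allylic and gain help from the ester group, though it was probably mistaken about the ester, an acceptor that would destabilise positive charge on C4. The forecaster thought that C6-C2 would have no such help, which is mistaken: C6 is allylic too, and can conjugate with the ester group through the ring's double bond as C6-C2 breaks. The forecaster assumed an uphill reaction, and it concluded that the transition state should be central. The forecaster pictured both cleavages inside one continuous descent, and it expected a path in one stage with no intermediate.

Now we walk the path from the reactant end. From here on, energies are given in electronic energy at B3LYP-D3(BJ)/def2-SVP in the gas phase, unless something else is named, and a barrier is counted from the minimum at the reactant end of the path. One more convention: the bond orders are of Wiberg's kind, in the IAO basis and the charges are IAO charges.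

What do the two breaking bonds, C6-C2 and C4-O5, look like partway up the climb? 26% into the stretch of the path in which the bonds change, the electronic energy at B3LYP-D3(BJ)/def2-SVP in the gas phase stands at 29.7 kcal/mol above the minimum at the reactant end of the path; C6-C2 is 1.62 Å long (bond order 0.85), C4-O5 is 1.86 Å long (0.69).

Next we go to the top of the climb. Where along the path does it lie? The transition state comes at 52% of the stretch of the path in which the bonds change. The blind forecast that the transition state would be central holds: judged by how far the bond changes have come, the transition state is central.

And how high is it? The saddle point carries a barrier of 41.5 kcal/mol in electronic energy above the minimum at the reactant end of the path at B3LYP-D3(BJ)/def2-SVP in the gas phase. Beside it we set a barrier of 46.1 kcal/mol in electronic energy above the minimum at the reactant end of the path at ωB97M-V/def2-TZVP//B3LYP-D3(BJ)/def2-SVP in the gas phase. On the height, the blind forecast of 41.0 kcal/mol for the barrier in electronic energy above the minimum at the reactant end of the path at B3LYP-D3(BJ)/def2-SVP in the gas phase was 0.5 kcal/mol too low, which counts as a hit.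

Now we compare the two breaking bonds with each other. C4-O5 is further along than C6-C2 at the transition state. Bond by bond, C4-O5 is half changed at 42% of the stretch of the path in which the bonds change, and C6-C2 is half changed at 55% of that stretch. Turning to the sequence of the two cleavages, the blind forecast that C4-O5 would change before C6-C2 along the path has the numbers leaning in its favour: they put C4-O5 ahead, though not by enough on every measure for a firm call.

We go on down the far side of the saddle point. The same two bonds are the ones to watch. 74% into the stretch of the path in which the bonds change, the electronic energy at B3LYP-D3(BJ)/def2-SVP in the gas phase stands at 34.1 kcal/mol above the minimum at the reactant end of the path; C6-C2 is 2.11 Å long (bond order 0.23), C4-O5 is 2.23 Å long (0.11).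

At 74% of that stretch the path is not yet at its end: the energy there lies 35.0 kcal/mol above the minimum at the product end of the path. The calculation gives a reaction energy of -0.9 kcal/mol in electronic energy between the minima at the two ends of the path at B3LYP-D3(BJ)/def2-SVP in the gas phase.

How many stages does the path have? The blind forecast that the path would run in one stage holds: the path runs in one stage.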